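Which bonds change in this step, and what barrier does the calculation give for it?

Start from the groups on the reacting atoms in the reaction as drawn: `C=C[C:8]#[N+:7][O-:3].C/[CH:9]=[N:5]/c1ccc(Cl)cc1>>C=C[C:8]1=[N:7][O:3][C@H:9](C)[N:5]1c1ccc(Cl)cc1`. The step drawn here, read from left to right, is a 1,3-dipolar cycloaddition of a nitrile oxide to an imine.

The nitrile oxide, `C=C[C:8]#[N+:7][O-:3]`, has a triple bond between C8 and N7. N7 bears a positive formal charge and is bonded to O3, which bears a negative one, and C8 carries a vinyl group. The imine, `C/[CH:9]=[N:5]/c1ccc(Cl)cc1`, has a double bond between N5 and C9. C9 carries a methyl group and a hydrogen, and N5 carries a phenyl ring with a chlorine para to N5.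

C8-N5 forms, linking the carbon of the nitrile oxide to the nitrogen of the imine. O3-C9 forms, linking the oxygen of the nitrile oxide to the carbon of the imine. C8-N7 drops to a double bond, and N5-C9 drops to a single bond. The formal charges on N7 and O3 are gone from the drawn product, `C=C[C:8]1=[N:7][O:3][C@H:9](C)[N:5]1c1ccc(Cl)cc1`, in which O3, N7, C8, N5 and C9 make up a five-membered ring. N5 has three bonds to carbon there, with no hydrogen on it. C9 has become a stereocentre, with hydrogen, the methyl group, O3 and N5 around it, and the product is drawn as one configuration.

The zero of every barrier is the separated molecules; the structures are the gas-phase ones throughout, and a solvent model is laid on them in single-point calculations; every barrier here is an electronic energy at B3LYP-D3(BJ)/def2-SVP. This step's barrier is 3.9 kcal/mol in the gas phase and 5.2 kcal/mol in a conductor-like polarizable continuum model of toluene; that makes a shift of +1.3 kcal/mol. Looking at all 73 counted steps of this class, the barrier shifts by a median of +1.1 kcal/mol, in eight of ten steps by +0.4 kcal/mol to +1.7 kcal/mol; this step is one of the counted; it lies within that span. As for a further step of this class, the barrier in the gas phase plus 1.1 kcal/mol serves as the estimate of the one in the conductor-like model of toluene, the margin being 0.7 kcal/mol, the farthest that the span runs from its median; that margin is on the change of medium alone; at 0.7 kcal/mol the margin is over half of the median's 1.1 kcal/mol: the rule says which way the barrier shifts rather than how far. On the present step 3.9 kcal/mol plus 1.1 kcal/mol comes out at 5.0 kcal/mol; the calculation in the conductor-like model of toluene gives 5.2 kcal/mol; the two lie 0.2 kcal/mol apart, inside the margin; without the 1.1 kcal/mol of the rule the gap is 1.3 kcal/mol.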